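What is the barrier of this step, given that one saddle point can be quoted as several numbers?

Let us start with what sits on the reacting atoms in `CC(=O)[CH:1]=[N+:3]=[N-:9].CC(=O)OC[C:7]#[C:8]C>>CC(=O)OC[C:7]1=[C:8](C)[N:9]=[N:3][C@@H:1]1C(C)=O`. C1 carries a hydrogen and an acetyl group and is joined to N3, with N9 at the end of the chain. Across the triple bond, C7 bears a methylene linked to the ester oxygen, and C8 bears a methyl group. The new bonds are C1-C7 and N9-C8, so a ring of five atoms closes. As drawn, C1-N3 drops to a single bond. C7-C8 is a triple bond on the left and a double bond in the ring.

The step drawn here, read from left to right, is a 1,3-dipolar cycloaddition of a diazo compound to an alkyne.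

Before any energy, take a forecaster who saw only the structures. The forecaster reasoned that the acetyl group pulls electron density out of the dipole. It reasoned that the two groups on the alkyne are weak donors (probably a mistake for the acetoxymethyl group on C7, which is on balance weakly electron-withdrawing), so neither partner should be strongly activated. A barrier above that of electron-poor alkynes was expected. The forecaster argued that losing the triple bond and gaining a strong carbon-carbon single bond should release energy clearly. It expected less release than additions to alkenes give, since a carbon-carbon double bond would remain, but its reasoning here was mistaken: additions to alkynes generally release more energy than those to alkenes. It also thought that acyl conjugation would be partly interrupted at C1.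

Now for a first answer: unless something else is named, an energy here is an electronic energy at ωB97M-V/def2-TZVP on geometries from B3LYP-D3(BJ)/def2-SVP in the gas phase and a barrier is counted from the separated molecules. For this saddle point the calculation finds a barrier of 17.5 kcal/mol in electronic energy above the separated molecules at ωB97M-V/def2-TZVP//B3LYP-D3(BJ)/def2-SVP in the gas phase. On the height of the climb, the blind forecast of 23.0 kcal/mol for the barrier in electronic energy above the separated molecules at ωB97M-V/def2-TZVP//B3LYP-D3(BJ)/def2-SVP in the gas phase proved 5.5 kcal/mol too high.

That answer depends on the zero. The two partners also form a complex at the reactant end of the path, and that minimum is a starting point of its own. The second count gives a barrier of 23.7 kcal/mol in electronic energy above the complex of the two partners at ωB97M-V/def2-TZVP//B3LYP-D3(BJ)/def2-SVP in the gas phase.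

The two zeros can also be set apart on the method that made the geometries. Counted from the complex of the two partners the barrier in electronic energy at B3LYP-D3(BJ)/def2-SVP in the gas phase is 9.5 kcal/mol higher than counted from the separated molecules. The depth of the complex is no sharp number here: in a double-zeta basis close partners borrow each other's basis functions, and that lowers both the complex and the transition state by a few kcal/mol against the separated molecules.

Next, keep the geometries and change the method. Side by side, the barrier in electronic energy above the separated molecules in the gas phase, always with the saddle point and the minima on both sides as optimised at B3LYP-D3(BJ)/def2-SVP, comes to 12.6 kcal/mol at B3LYP-D3(BJ)/def2-SVP, 17.2 kcal/mol at M06-2X/6-311+G(d,p), 12.4 kcal/mol at PBE0-D3(BJ)/def2-SVP and 17.5 kcal/mol at ωB97M-V/def2-TZVP. With B3LYP-D3(BJ)/def2-SVP as the reference, M06-2X/6-311+G(d,p)//B3LYP-D3(BJ)/def2-SVP gives a barrier, counted from the separated molecules, that is 4.6 kcal/mol higher, in electronic energy in the gas phase. In the same way, with B3LYP-D3(BJ)/def2-SVP as the reference, PBE0-D3(BJ)/def2-SVP//B3LYP-D3(BJ)/def2-SVP moves the barrier, counted from the separated molecules, by no more than 0.2 kcal/mol, in electronic energy in the gas phase: the two values count as about the same.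

Continuum media come last, one solvent and then the other, each with two models. The barrier, counted from the separated molecules, rises by 2.2 kcal/mol on the way from the gas phase into a conductor-like polarizable continuum model of toluene, at B3LYP-D3(BJ)/def2-SVP, in electronic energy. Beside it, the barrier, counted from the separated molecules, rises by 2.7 kcal/mol on the way from the gas phase into the SMD (solvation model based on density) continuum model of toluene, at B3LYP-D3(BJ)/def2-SVP, in electronic energy. Turning to the second solvent, the barrier, counted from the separated molecules, rises by 4.0 kcal/mol on the way from the gas phase into a conductor-like polarizable continuum model of acetonitrile, at B3LYP-D3(BJ)/def2-SVP, in electronic energy. Its other model gives the same picture of the count: the barrier, counted from the separated molecules, rises by 4.0 kcal/mol on the way from the gas phase into the SMD (solvation model based on density) continuum model of acetonitrile, at B3LYP-D3(BJ)/def2-SVP, in electronic energy.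

Where does the step lead? The path closes with a reaction energy that comes to -45.7 kcal/mol in electronic energy between the minima at the two ends of the path at ωB97M-V/def2-TZVP//B3LYP-D3(BJ)/def2-SVP in the gas phase. The geometry's own method gives a reaction energy that comes to -40.7 kcal/mol in electronic energy between the minima at the two ends of the path at B3LYP-D3(BJ)/def2-SVP in the gas phase. The separated molecules give a reaction energy that comes to -51.9 kcal/mol in electronic energy between the separate, relaxed molecules of the two sides at ωB97M-V/def2-TZVP//B3LYP-D3(BJ)/def2-SVP in the gas phase. The blind forecast of -30.0 kcal/mol for the reaction energy in electronic energy between the separate, relaxed molecules of the two sides at ωB97M-V/def2-TZVP//B3LYP-D3(BJ)/def2-SVP in the gas phase proved 21.9 kcal/mol too high.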